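`C=[C:3]1[O:8][C:4](=O)[C@:1]1(C)C(F)F`

The bonds that have to be broken here are C1-C3 and C4-O8, in this reaction: `C=[C:3]1[O:8][C:4](=O)[C@:1]1(C)C(F)F>>C=[C:3]=[O:8].C[C:1](C(F)F)=[C:4]=O`. As drawn, from left to right, this step is a [2+2] cycloreversion of a 4-alkylidene beta-lactone to two ketenes.

The reactant, `C=[C:3]1[O:8][C:4](=O)[C@:1]1(C)C(F)F`, is a single molecule built on a four-membered ring. Going round that ring, the atoms are C1, C3, O8 and C4, and C4 is bonded back to C1. All four ring bonds are drawn as single bonds. C3 carries a methylene group on an exocyclic double bond, and this is the alkylidene carbon of the name. C4 carries a carbonyl oxygen, and with O8 it makes up the ester link of the lactone. C1 is a quaternary carbon: its four neighbours are C3, C4, a methyl group and a difluoromethyl group, and it is drawn as a stereocentre. The two fluorine atoms stay on their carbon throughout, and the methyl group stays on C1.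

The step breaks C1-C3, the bond between the quaternary carbon and the alkylidene carbon. It also breaks C4-O8, the acyl bond of the ester link. These two bonds lie opposite each other in the ring, and the molecule comes apart into two fragments. C1-C4 rises to a double bond in `C[C:1](=[C:4]=O)C(F)F`, where C1 now has three neighbours and C4 keeps its carbonyl oxygen. O8-C3 rises to a double bond in `C=[C:3]=[O:8]`, where C3 keeps its methylene double bond.

Electronic energies in the gas phase, barriers from the reactant at its lowest located minimum; both levels on geometries from B3LYP-D3(BJ)/def2-SVP. 48.3 kcal/mol at B3LYP-D3(BJ)/def2-SVP, 49.7 kcal/mol at ωB97M-V/def2-TZVP: this step's barrier moves by +1.4 kcal/mol between the two. That move has a median of +2.0 kcal/mol in its class (54 steps computed alike) and runs from +0.8 kcal/mol to +3.5 kcal/mol in eight of ten: this step lies inside that span. Add the class's median to a barrier at B3LYP-D3(BJ)/def2-SVP: in eight of ten or more of these steps the sum lay within 1.5 kcal/mol of the barrier at ωB97M-V/def2-TZVP; on a next step of the class allow for as much. On this step itself 48.3 kcal/mol with the median added gives 50.3 kcal/mol, 0.6 kcal/mol from the 49.7 kcal/mol at ωB97M-V/def2-TZVP: within that allowance; without the median added the miss is 1.4 kcal/mol; this step is itself among the 54 steps counted.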